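`[F:5][C:8][F:1].CC(C)(C1CC1)[C:4]#[CH:9]`

Which bonds have to be made and broken at C8, C9 and C4 in `[F:5][C:8][F:1].CC(C)(C1CC1)[C:4]#[CH:9]>>CC(C)(C1CC1)[C:4]1=[CH:9][C@@:8]1([F:5])[F:1]`, and how high is the barrier of this step?

As drawn, from left to right, this step is an addition of a singlet carbene to an alkyne (a cyclopropene forms).

Two bonds have to be made, C8-C9 and C8-C4, and none of the bonds as drawn has to be broken outright. Both new bonds start from the same atom, C8, and they end on the two carbons of one triple bond. C9-C4, triple in the alkyne, drops to a double bond.

The carbene is a molecule of three atoms: C8 bears F5 and F1, has two neighbours and carries no formal charge as drawn. Both fluorine atoms stay on C8 from the reactant to the product.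

The alkyne is terminal. C9 is its end carbon and bears one hydrogen. C4 is its inner carbon and bears a quaternary carbon, which in turn carries two methyl groups and a cyclopropyl group, a ring of three carbons. This substituent is the same on both sides of the arrow. The two ends of the triple bond therefore differ as drawn, with a hydrogen on C9 and the branched group on C4, and C8 attaches to both of them.

New in the product is a three-membered ring of C8, C9 and C4, a cyclopropene. Its double bond lies between C9 and C4, which still bear the hydrogen and the branched group, and C8 is the saturated ring carbon with the two fluorine atoms. The product thus holds two three-membered rings, linked through the quaternary carbon.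

Barriers from the separated molecules, in electronic energy, in the gas phase, on geometries optimised at B3LYP-D3(BJ)/def2-SVP. This step's barrier is 6.0 kcal/mol at B3LYP-D3(BJ)/def2-SVP and 12.8 kcal/mol at ωB97M-V/def2-TZVP: it moves by +6.8 kcal/mol. Eight of ten of the 46 steps of its class computed alike show a move between +5.7 kcal/mol and +7.3 kcal/mol, with a median of +6.7 kcal/mol: this step lies inside that span. Add the class's median to a barrier at B3LYP-D3(BJ)/def2-SVP: in eight of ten or more of these steps the sum lay within 1.0 kcal/mol of the barrier at ωB97M-V/def2-TZVP; on a next step of the class allow for as much. This step's own sum, 12.7 kcal/mol, misses its barrier at ωB97M-V/def2-TZVP by 0.1 kcal/mol: within the allowance; taken as it is, the barrier at B3LYP-D3(BJ)/def2-SVP misses that at ωB97M-V/def2-TZVP by 6.8 kcal/mol; this step is itself among the 46 steps counted.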